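The forecaster's first thought went to the ring drawn on the right: `N#CC[N:1]=[N+:9]=[N-:6].C[C:7]#[C:2]c1ccc(Br)cc1>>C[c:7]1[n:6][n:9][n:1](CC#N)[c:2]1-c1ccc(Br)cc1`. The forecaster reasoned that both new bonds would still stand well above their final lengths at the saddle point.

The step drawn here, read from left to right, is a 1,3-dipolar cycloaddition of an azide to an alkyne. Partner A is `N#CC[N:1]=[N+:9]=[N-:6]`, which bears N1, N6 and N9, and partner B is `C[C:7]#[C:2]c1ccc(Br)cc1`, which bears C2 and C7. C2 carries the bromophenyl ring and C7 the methyl group. N1 carries the cyanomethyl group, and N6 is the free end of the azide. The drawing joins N1 to C2 and N6 to C7, so a ring closes. That ring has five atoms, three nitrogens and two carbons.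

The forecaster reasoned that this pairing would put the two large groups next to each other. It thought that this would cost something and keep N1-C2 a little longer than N6-C7. The forecaster argued that the cyanomethyl group would draw electrons away from the azide and raise the barrier. An alkyne with a group on each end should add a further cost. The forecaster reasoned that additions to such an unactivated alkyne would be slow. It concluded that these costs should set the height of the barrier. The forecaster thought that forming the ring should release a great deal of energy. It concluded that the transition state should therefore come early on the path.

Now to the calculation. In everything below, the level is ωB97M-V/def2-TZVP//B3LYP-D3(BJ)/def2-SVP in the gas phase, the energies are given in electronic energy with zero-point energy and a barrier is counted from the complex of the two partners, unless something else is named. The path has a single stage. The step as a whole comes with a reaction energy of -61.4 kcal/mol in electronic energy with zero-point energy between the minima at the two ends of the path at ωB97M-V/def2-TZVP//B3LYP-D3(BJ)/def2-SVP in the gas phase. Getting over the saddle point takes a barrier of 25.2 kcal/mol in electronic energy with zero-point energy above the complex of the two partners at ωB97M-V/def2-TZVP//B3LYP-D3(BJ)/def2-SVP in the gas phase. The blind forecast of 25.0 kcal/mol for the barrier in electronic energy with zero-point energy above the complex of the two partners at ωB97M-V/def2-TZVP//B3LYP-D3(BJ)/def2-SVP in the gas phase came out 0.2 kcal/mol too low, which counts as a hit.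

Next comes the geometry of that saddle point, one new bond at a time. The optimised structure has an N1-C2 distance of 2.25 Å at the transition state. The forecast of 2.32 Å for N1-C2 came out 0.07 Å too long, which counts as a hit. The other new bond stands with an N6-C7 distance of 2.14 Å. On this second distance, the forecast of 2.20 Å for N6-C7 came out 0.06 Å too long, which counts as a hit. Seen side by side, N1-C2 at the transition state, 2.25 Å, is longer than N6-C7, 2.14 Å. For scale, the product end of the path has an N1-C2 distance of 1.37 Å at the product end of the path and an N6-C7 distance of 1.37 Å.

For the rest of the reading, by bond order is meant the Wiberg bond order in the IAO basis, by charge the IAO charge, at B3LYP-D3(BJ)/def2-SVP. Turning to the partners on their own, the frontier orbitals place the HOMO of partner B at -6.2 eV at B3LYP-D3(BJ)/def2-SVP and the LUMO of partner A at -1.6 eV at B3LYP-D3(BJ)/def2-SVP. The gap from the HOMO of partner B to the LUMO of partner A at B3LYP-D3(BJ)/def2-SVP, 4.7 eV, is smaller than the gap from the HOMO of partner A to the LUMO of partner B at B3LYP-D3(BJ)/def2-SVP, 6.7 eV. On the charges at the saddle point, partner B has given up 0.04 e of charge at the transition state, and partner A has taken up 0.04 e of charge at the transition state.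

How far have the bonds come in that structure? The two new bonds carry a bond order of 0.24 for N1-C2 at the transition state and a bond order of 0.32 for N6-C7. The bonds of the azide and the alkyne stand beside them with a bond order of 2.13 for N9-N6 and a bond order of 2.42 for C2-C7. N1-C2 has made 20% of its change in bond order, and N6-C7 has made 24% of its change in bond order. The two forming bonds have made 22% of their change in bond order on average. At the transition state, N6-C7 and N1-C2 are about equally far along, with a synchronicity of 0.91 at the transition state. As for where on the path the saddle point sits, the blind forecast that the transition state would be early holds: the saddle point is early.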